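Which bonds have to be made and broken in `CC[C@:3]1(C2CCC2)[CH2:6][C:7](=O)[O:5]1>>CC[C:3](C1CCC1)=[CH2:6].O=[C:7]=[O:5]`? The step drawn here, read from left to right, is a loss of carbon dioxide from a beta-lactone ([2+2] cycloreversion to an alkene).

Two bonds break: C6-C7 and C3-O5. Both belong to the four-membered lactone ring of the reactant, and the other two bonds of that ring are C3-C6 and O5-C7. No bond forms between atoms that are apart on the left of the arrow.

What becomes of the two ring bonds that remain? C3-C6 rises to a double bond, the new alkene. O5-C7 rises to a double bond as well, and C7 ends with two double bonds to oxygen, as the carbon of carbon dioxide.

What stands on each side? On the left stands one molecule, the lactone `CC[C@:3]1(C2CCC2)[CH2:6][C:7](=O)[O:5]1`, with its carbonyl group at C7. On the right stand two molecules: the alkene `C=C(CC)C1CCC1` and carbon dioxide `O=C=O`.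

What sits at the reacting atoms? C3 carries an ethyl group and a cyclobutyl group, and in the reactant it is a stereocentre. As an alkene carbon on the right, C3 is a stereocentre no longer. C6 carries two hydrogens and becomes the methylene end of the alkene. The carbonyl oxygen on C7 becomes the second oxygen of carbon dioxide.

Each reaction energy is the difference between the separate, relaxed molecules of the two sides: what the product side has, less what the reactant side has; energies, geometries and harmonic frequencies alike come from B3LYP-D3(BJ)/def2-SVP, gas phase; in this class one molecule becomes two; each species counts as an ideal gas at 1 atm, 298.15 K. For this step the calculation gives a reaction energy of -4.2 kcal/mol in electronic energy and of -18.2 kcal/mol in free energy: its correction is -14.0 kcal/mol. By itself the entropy term is -12.2 kcal/mol: each of the two products has translation and rotation of its own, where the one reactant had a single share; the remaining -1.8 kcal/mol of the correction comes from zero-point energy and thermal enthalpy. For the 8,144 computed steps of whatever class in which one molecule becomes two, the largest with 24 non-hydrogen atoms, around a median of -15.1 kcal/mol, four in five of the corrections lie from -17.1 kcal/mol to -13.3 kcal/mol; for a similar step of a class not counted here: take 15.1 kcal/mol off its electronic reaction energy; margin 2.0 kcal/mol. That margin comes from the steps counted, most of which lose a small molecule, and does not hold for every class: many steps that split a molecule take off about 18 kcal/mol. For the 172 steps counted in this class alone the correction has a median of -13.4 kcal/mol and spans -14.3 kcal/mol to -13.1 kcal/mol in four cases of five; this step lies inside that range. Knowing the class sharpens the estimate: take 13.4 kcal/mol off the electronic reaction energy of a further step to reach the one in free energy, margin 0.9 kcal/mol (how far that range reaches from its median); what the margin covers is the correction's spread, not the error of a reaction energy. On this step the coarser rule gives -19.3 kcal/mol against -18.2 kcal/mol computed: 1.1 kcal/mol apart, inside the coarser rule's margin of 2.0 kcal/mol. With the class known, -4.2 kcal/mol less 13.4 kcal/mol comes to -17.6 kcal/mol, which leaves 0.6 kcal/mol to the computed -18.2 kcal/mol, inside the class's margin of 0.9 kcal/mol; here the class's rule comes nearer.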